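Start with what sits on the reacting atoms in `CC(=O)c1cccc([C:8]#[N+:5][S-:6])c1.[CH:9]#[CH:3]>>CC(=O)c1cccc(-[c:8]2[n:5][s:6][cH:3][cH:9]2)c1`. C8 carries an aryl ring with an acetyl group meta to it, N5 stands between C8 and S6, and C9 and C3 of acetylene carry hydrogen alone. The step drawn here, read from left to right, is a 1,3-dipolar cycloaddition of a nitrile sulfide to an alkyne. Two bonds must form, C8-C9 and S6-C3. The product ring has five atoms, with sulfur bonded to nitrogen.

What could anyone anticipate from these structures alone? The forecaster thought the meta acetyl group would exert only a mild pull on C8. It reasoned that unsubstituted acetylene would offer no strong polarization. The forecaster argued that the small frontier gap of the soft sulfur dipole would drive the step. It expected a barrier under that of the analogous oxygen dipole. The forecaster also expected a strongly downhill reaction. It pictured the starting dipole as a high-energy species with a weak nitrogen-sulfur link. It reasoned that two pi bonds would be traded for two sigma bonds in a stable ring. It judged that carbon-sulfur bonds would leave the release under that of the oxygen dipole.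

How high is the saddle point, then, and in what kind of energy? Barriers are counted from the separated molecules; unless something else is named they are given in electronic energy, in the gas phase, at ωB97M-V/def2-TZVP//B3LYP-D3(BJ)/def2-SVP. On this footing the calculation finds a barrier of 9.9 kcal/mol in electronic energy above the separated molecules at ωB97M-V/def2-TZVP//B3LYP-D3(BJ)/def2-SVP in the gas phase. The blind forecast of 10.5 kcal/mol for the barrier in electronic energy above the separated molecules at ωB97M-V/def2-TZVP//B3LYP-D3(BJ)/def2-SVP in the gas phase lies 0.6 kcal/mol over the calculated value and counts as a hit.

Does zero-point energy move that figure? With zero-point energy included, the saddle point shows a barrier of 10.6 kcal/mol in electronic energy with zero-point energy above the separated molecules at ωB97M-V/def2-TZVP//B3LYP-D3(BJ)/def2-SVP in the gas phase. What of enthalpy? Here the step has a barrier of 10.0 kcal/mol in enthalpy above the separated molecules at ωB97M-V/def2-TZVP//B3LYP-D3(BJ)/def2-SVP in the gas phase. And free energy? Harmonic vibrations give a barrier of 20.4 kcal/mol in free energy (harmonic, 1 atm) above the separated molecules at ωB97M-V/def2-TZVP//B3LYP-D3(BJ)/def2-SVP in the gas phase.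

Are harmonic vibrations to be trusted at the soft end? The treatment of low modes after Grimme gives each vibration an entropy between that of a harmonic oscillator and that of a free rotor, the closer to the rotor the softer the vibration, while zero-point energy and enthalpy stay harmonic. That treatment yields a barrier of 20.8 kcal/mol in free energy (low modes after Grimme, 1 atm) above the separated molecules at ωB97M-V/def2-TZVP//B3LYP-D3(BJ)/def2-SVP in the gas phase. One choice remains, the standard state. Harmonic free energy then comes to a barrier of 18.5 kcal/mol in free energy (harmonic, 1 M) above the separated molecules at ωB97M-V/def2-TZVP//B3LYP-D3(BJ)/def2-SVP in the gas phase. With low modes after Grimme the computed value is a barrier of 18.9 kcal/mol in free energy (low modes after Grimme, 1 M) above the separated molecules at ωB97M-V/def2-TZVP//B3LYP-D3(BJ)/def2-SVP in the gas phase.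

From where, though, should the climb be counted? A second zero gives a barrier of 14.9 kcal/mol in electronic energy above the complex of the two partners at ωB97M-V/def2-TZVP//B3LYP-D3(BJ)/def2-SVP in the gas phase. Free energy on this zero, with low modes after Grimme, comes to a barrier of 16.5 kcal/mol in free energy (low modes after Grimme, 1 M) above the complex of the two partners at ωB97M-V/def2-TZVP//B3LYP-D3(BJ)/def2-SVP in the gas phase. How far apart do the two zeros lie? Counted from the complex of the two partners the barrier in electronic energy at B3LYP-D3(BJ)/def2-SVP in the gas phase is 6.2 kcal/mol higher than counted from the separated molecules. Keep basis-set superposition in mind: with a double-zeta basis, partners that sit close use each other's basis functions, so the complex and the saddle point both come out a few kcal/mol too low relative to the separated molecules.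

Where does the step lead? The path shows a -84.6 kcal/mol reaction energy in electronic energy between the minima at the two ends of the path at ωB97M-V/def2-TZVP//B3LYP-D3(BJ)/def2-SVP in the gas phase. The path also has a -77.4 kcal/mol reaction energy in electronic energy between the minima at the two ends of the path at B3LYP-D3(BJ)/def2-SVP in the gas phase. The step shows a -89.7 kcal/mol reaction energy in electronic energy between the separate, relaxed molecules of the two sides at ωB97M-V/def2-TZVP//B3LYP-D3(BJ)/def2-SVP in the gas phase. The blind forecast of -62.0 kcal/mol for the reaction energy in electronic energy between the separate, relaxed molecules of the two sides at ωB97M-V/def2-TZVP//B3LYP-D3(BJ)/def2-SVP in the gas phase lies 27.7 kcal/mol over the calculated value.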